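On seeing `Cl[C:8]#[N+:3][O-:9].COB(OC)[C:7]#[CH:1]>>COB(OC)[c:7]1[c:8](Cl)[n:3][o:9][cH:1]1` the forecaster thought of a five-membered ring closing as the two molecules met. As drawn, from left to right, this step is a 1,3-dipolar cycloaddition of a nitrile oxide to an alkyne. Partner A is `[O-:9][N+:3]#[C:8]Cl`, which bears N3, C8 and O9, and partner B is `[CH:1]#[C:7]B(OC)OC`, which bears C1 and C7. The drawing itself says what has to happen. C8 carries the chlorine and N3 stands between C8 and O9, while C7 carries the boron with its two methoxy groups and C1 carries the lone hydrogen. A new bond forms from C8 to C7, another new bond forms from O9 to C1, and the ring closes through those two links.

The forecaster began with the two ends of the three-atom unit. It reasoned that C8 would be the electrophilic end and O9 the nucleophilic end. The forecaster thought the chlorine on C8 would draw electron density from that carbon and steady the starting molecule, which should push the barrier up a little. On the other partner, the empty orbital on boron was expected to polarise the triple bond, but the forecaster mistook C1 for the richer carbon and C7 for the poorer one, when such an acceptor in fact leaves C1 the poorer. On that mistaken premise, the forecaster judged the pairing of C8 with C7 and of O9 with C1 to be a mismatch, and it reasoned that orbital control would be weak. The forecaster concluded that the supposed mismatch and the chlorine should both nudge the barrier upward. For the geometry, it expected both forming bonds to be long at the transition state. The forecaster reasoned that the carbon-carbon bond should be the shorter of the two, with the oxygen end trailing. It allowed that boron might interact with the incoming oxygen, yet it still expected the carbon-carbon distance to be the shorter one. The forecaster assumed that a strongly energy-releasing ring closure would drive the step, and it concluded that the transition state should be early.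

Now for what the calculation shows. For the energies from here on, the level is B3LYP-D3(BJ)/def2-TZVP//B3LYP-D3(BJ)/def2-SVP in the gas phase, the energies are given in electronic energy and a barrier is counted from the separated molecules, unless something else is named. How does the step stand overall? The calculation has a -82.2 kcal/mol reaction energy in electronic energy between the separate, relaxed molecules of the two sides at B3LYP-D3(BJ)/def2-TZVP//B3LYP-D3(BJ)/def2-SVP in the gas phase. And how high is the climb to get there? In the calculation, on the geometries optimised at B3LYP-D3(BJ)/def2-SVP, the saddle point's and those of the minima on both sides, the barrier in electronic energy above the separated molecules in the gas phase comes to 3.4 kcal/mol at B3LYP-D3(BJ)/def2-SVP, 8.7 kcal/mol at B3LYP/6-31G(d), 7.9 kcal/mol at ωB97X-D/def2-SVP and 6.0 kcal/mol at B3LYP-D3(BJ)/def2-TZVP. The blind forecast of 12.0 kcal/mol for the barrier in electronic energy above the separated molecules at B3LYP-D3(BJ)/def2-TZVP//B3LYP-D3(BJ)/def2-SVP in the gas phase proved 6.0 kcal/mol too high.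

What goes into that climb? The bending of each molecule is one part of the answer: the electronic distortion energy of partner A at B3LYP-D3(BJ)/def2-SVP in the gas phase, 13.8 kcal/mol, is larger than that of partner B, 2.9 kcal/mol. Against that cost stands an electronic interaction energy of -13.4 kcal/mol between the two distorted partners at the transition state at B3LYP-D3(BJ)/def2-SVP in the gas phase. On the orbitals of the separate molecules, the gap from the HOMO of partner A to the LUMO of partner B at B3LYP-D3(BJ)/def2-SVP, 6.8 eV, is smaller than the gap from the HOMO of partner B to the LUMO of partner A at B3LYP-D3(BJ)/def2-SVP, 7.2 eV.

Next comes the saddle point itself, where five reacting atoms form the ring. The optimised structure has C8-C7 measuring 2.32 Å at the transition state. The forecast of 2.25 Å for C8-C7 proved 0.07 Å too short, which counts as a hit. The second new link shows O9-C1 measuring 2.30 Å. The forecast of 2.40 Å for O9-C1 proved 0.10 Å too long, which counts as a hit. Next to these distances stand C8-C7 measuring 1.44 Å at the product end of the path and O9-C1 measuring 1.34 Å.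

Distances are one measure of progress and bond orders are another. Here, charges are IAO charges and bond orders are Wiberg bond orders in the IAO basis, at B3LYP-D3(BJ)/def2-SVP. The bond order of C8-C7 at the transition state, 0.21, and that of O9-C1, 0.21, are about the same. Bonds already present in the reactants show a bond order of 1.42 for N3-O9 at the transition state, a bond order of 2.08 for C8-N3 and a bond order of 2.61 for C7-C1. Between the two molecules the calculation finds a net charge of -0.01 e on partner A at the transition state and a net charge of 0.01 e on partner B at the transition state. Along the path the bonds change in one stage. At the transition state, C8-C7 and O9-C1 are about equally far along, with a synchronicity of 0.99 at the transition state. In numbers, on average the two forming bonds stand at 17% of their change in bond order at the transition state. As for the saddle point's place along the path, the blind forecast that the transition state would be early holds: this is an early transition state.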